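The forecaster saw the drawn structures and the bonds that change, and it saw no number from the calculation. No energy and no length reached it. The step in front of it was this one: `CC(C)[C:7]1=[CH:11][C@@H:3]2[CH2:10][CH2:4][C@H:2]1[C:6](C#N)=[C:8]2C#N>>CC(C)[c:7]1[cH:11][cH:3][c:8](C#N)[c:6](C#N)[cH:2]1.[CH2:10]=[CH2:4]`.

Start with the left side. The six-membered ring runs through C2, C6, C8, C3, C11 and C7. Its two double bonds lie between C6 and C8 and between C7 and C11. A cyano group sits on each of C6 and C8, and an isopropyl group sits on C7. C2 and C3 are the bridgeheads, each bearing one hydrogen. The two methylene carbons C4 and C10 span them as a saturated bridge, with C2 joined to C4 and C3 joined to C10. On the right stand `CC(C)[c:7]1[cH:11][cH:3][c:8](C#N)[c:6](C#N)[cH:2]1`, a benzene ring that keeps those three groups, and `[CH2:10]=[CH2:4]`, which is ethylene. So C3-C10 and C2-C4 must break, and C4-C10 rises to a double bond. The step drawn here, read from left to right, is a retro-Diels-Alder loss of an alkene from a bicyclooctadiene to an arene.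

The forecaster pictured the two breaking bonds as alike in kind, each one linking a bridgehead carbon that bears hydrogen to a methylene. It concluded that neither should run ahead of the other and that both would stretch to the same distance at the saddle. The forecaster argued that the driving force should be large because the product gains a benzene ring with both cyano groups conjugated to it. The forecaster reasoned that ordinary single bonds like these would have to weaken substantially before the new ring could pay anything back. It expected ethylene to be a poor partner. It thought that the growing ring should already lend the saddle some stability, and it expected the cyano groups to ease the step slightly. The forecaster concluded that this fragmentation would have its transition state at the centre of the path, neither early nor late. It guessed a figure for the barrier on the same reasoning.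

The calculation begins with C3-C10 measuring 1.57 Å at the reactant end of the path and C2-C4 measuring 1.57 Å. Opening up the bridge gives C3-C10 measuring 2.12 Å at the transition state. The forecast of 2.20 Å for C3-C10 is 0.08 Å longer than the calculated value and counts as a hit. Opening the other bridge bond gives C2-C4 measuring 2.11 Å. The forecast of 2.20 Å for C2-C4 is 0.09 Å longer than the calculated value and counts as a hit.

By bond order is meant the Wiberg bond order in the IAO basis, by charge the IAO charge, at B3LYP-D3(BJ)/def2-SVP. The same pair of bonds shows C3-C10 with a bond order of 0.45 at the transition state and C2-C4 with a bond order of 0.46. C3-C10 has covered 53% of the way to its product bond order, and C2-C4 has covered 52% of the way to its product bond order. On average the two breaking bonds stand at 52% of their change in bond order. As to where the step stands on its path, the blind forecast that the transition state would be central holds: this is a central transition state. At the transition state, C3-C10 and C2-C4 are about equally far along, and along the path C3-C10 and C2-C4 change together. The calculation assigns the step a synchronicity of 0.99 at the transition state. The path has a single stage.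

The ring itself has to change as well, from two drawn double bonds to a benzene ring. Around C3 the ring shows C3-C11 with a bond order of 1.21 at the transition state and C3-C8 with a bond order of 1.18. Around C2 it shows C7-C2 with a bond order of 1.18 and C2-C6 with a bond order of 1.18. The two drawn double bonds of the ring are C11-C7 with a bond order of 1.63 and C6-C8 with a bond order of 1.46. The departing bridge has C4-C10 with a bond order of 1.44.

Charge on the ends of the breaking bonds comes next. Along C3-C10 the bridgehead end shows C3 with a charge of -0.11 e at the reactant end of the path beside C3 with a charge of -0.09 e at the transition state. The methylene end of that bond shows C10 with a charge of -0.23 e at the reactant end of the path beside C10 with a charge of -0.27 e at the transition state. Along C2-C4 the bridgehead end shows C2 with a charge of -0.11 e at the reactant end of the path beside C2 with a charge of -0.10 e at the transition state. The methylene end there shows C4 with a charge of -0.23 e at the reactant end of the path beside C4 with a charge of -0.26 e at the transition state.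

That leaves the energies. For these, barriers are counted from the minimum at the reactant end of the path; unless something else is named they are given in enthalpy, in the gas phase, at B3LYP-D3(BJ)/def2-TZVP//B3LYP-D3(BJ)/def2-SVP. Over the whole step the calculation arrives at a -7.5 kcal/mol reaction energy in enthalpy between the minima at the two ends of the path at B3LYP-D3(BJ)/def2-TZVP//B3LYP-D3(BJ)/def2-SVP in the gas phase. The climb itself comes out as a 26.1 kcal/mol barrier in enthalpy above the minimum at the reactant end of the path at B3LYP-D3(BJ)/def2-TZVP//B3LYP-D3(BJ)/def2-SVP in the gas phase. The blind forecast of 31.0 kcal/mol for the barrier in enthalpy above the minimum at the reactant end of the path at B3LYP-D3(BJ)/def2-TZVP//B3LYP-D3(BJ)/def2-SVP in the gas phase lies 4.9 kcal/mol over the calculated value. On the same geometries the more reliable ωB97M-V/def2-TZVP puts this step's barrier about 9 kcal/mol higher than B3LYP-D3(BJ)/def2-TZVP does. On the same geometries ωB97M-V/def2-TZVP puts this step's reaction energy about 9 kcal/mol higher than B3LYP-D3(BJ)/def2-TZVP does, which would make it about +2 kcal/mol in enthalpy.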